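`O[C:5](O[N:6]=[CH2:3])=[O:2]`

The bonds at stake join C5, N6, C3 and O2 in `O[C:5](O[N:6]=[CH2:3])=[O:2]>>O[C@@:5]12O[N:6]1[CH2:3][O:2]2`. This step is classed by the bonds that change in it: a carbon-nitrogen bond forms, a carbon-oxygen bond forms, a carbon-nitrogen double bond becomes a single bond and a carbon-oxygen double bond becomes a single bond; the other members are steps that start from one molecule, taken from two public data sets and computed anew, that share this pattern. In the steps of one class the same bonds change and the same ones share an atom; the members have at most 8 non-hydrogen atoms.

The reactant is an open chain with no ring. C3 is a methylene end, double-bonded to N6. N6 carries one further substituent, an unlabelled oxygen, and that oxygen links it to C5. C5 is a carbonyl carbon: it has the double bond to O2, a hydroxy group and the link oxygen. C5 and N6 are one oxygen apart, and C3 and O2 are the two ends of the chain. Two bonds form, C5-N6 and C3-O2. C3-N6 drops to a single bond, and C5-O2 drops to a single bond.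

New in the product are two rings that share the C5-N6 bond: a three-membered ring of C5, N6 and the link oxygen, and a four-membered ring of C5, N6, C3 and O2. C5 now bears four single bonds, to the hydroxy oxygen, the link oxygen, O2 and N6, and it is drawn as a stereocentre. N6 bears three single bonds, to C3, C5 and the link oxygen. C3 is a methylene between N6 and O2.

Both barriers are electronic energies in the gas phase, counted from the minimum at the reactant end of the path, on geometries from B3LYP-D3(BJ)/def2-SVP. This step's barrier is 57.7 kcal/mol at M06-2X/def2-TZVP and 55.2 kcal/mol at ωB97M-V/def2-TZVP: it moves by -2.5 kcal/mol. In its class, 36 steps computed alike, the same change comes to -1.5 kcal/mol in the median and to between -2.5 kcal/mol and -0.4 kcal/mol in eight of ten: this step lies at the lower edge of that span. The barrier at ωB97M-V/def2-TZVP of a next step computed alike is estimated by its barrier at M06-2X/def2-TZVP with the class's median added, give or take 1.1 kcal/mol: eight of ten or more of the counted steps lay inside. This step's own barriers, 57.7 kcal/mol at M06-2X/def2-TZVP and 55.2 kcal/mol at ωB97M-V/def2-TZVP, differ by 2.5 kcal/mol; adding the median gives 56.2 kcal/mol and leaves 1.0 kcal/mol: within the allowance. The 36 steps counted include this step.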